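Notes to self on this ring expansion, starting from the drawing. The reactant `[H]/N=C1/N[CH:8](C)[CH:5]1/[C-:6]=[O+:9]\[H]` is a four-membered ring: the carbon that carries the exocyclic imine, the ring nitrogen with its hydrogen, C8 with a methyl group, and C5. Outside the ring, C5 carries C6, drawn with a negative formal charge and a double bond to O9, which holds a hydrogen and the positive formal charge. C6 has only these two neighbours, C5 and O9. C8 sits next to C5 in the ring, between C5 and the nitrogen.

The product `[H]/N=C1/N[CH:8](C)[C:6]([OH:9])=[CH:5]1` is a five-membered ring with no formal charges. C6 is now a ring member between C8 and C5, and O9 is a plain hydroxyl group on it. What has to happen is read off directly. C8-C6 forms. C8-C5 breaks. C6-O9 drops to a single bond. C6-C5 rises to a double bond. So C8 moves from C5 to the neighbouring C6 and takes its methyl group and the ring nitrogen along. At the saddle point the reacting atoms C5, C6 and C8 form a ring of three atoms.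

Open questions for later. How high is the barrier for this shift? How far below the reactant does the product lie? And how much do these two numbers move when the level changes, with the saddle point and the minima on both sides kept as optimised?

Convention for everything below: the level is B3LYP-D3(BJ)/def2-SVP in the gas phase and the energies are given in electronic energy, unless something else is named; a barrier is counted from the minimum at the reactant end of the path.

For the climb, the calculation gives a barrier of 21.9 kcal/mol in electronic energy above the minimum at the reactant end of the path at B3LYP-D3(BJ)/def2-SVP in the gas phase. For the whole step it gives a reaction energy of -73.7 kcal/mol in electronic energy between the minima at the two ends of the path at B3LYP-D3(BJ)/def2-SVP in the gas phase.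

Next, the same functional with the dispersion term left off, as a single point. The calculation gives a barrier of 21.9 kcal/mol in electronic energy above the minimum at the reactant end of the path at B3LYP/def2-SVP//B3LYP-D3(BJ)/def2-SVP in the gas phase. As for the correction itself, at B3LYP-D3(BJ)/def2-SVP, in electronic energy, the D3(BJ) dispersion term moves the barrier, counted from the minimum at the reactant end of the path, by 0.0 kcal/mol, which counts as about the same. The step as a whole comes out with a reaction energy of -73.5 kcal/mol in electronic energy between the minima at the two ends of the path at B3LYP/def2-SVP//B3LYP-D3(BJ)/def2-SVP in the gas phase.

Then the other functional with the other basis set, again as a single point. Here the calculation gives a barrier of 21.9 kcal/mol in electronic energy above the minimum at the reactant end of the path at ωB97M-V/def2-TZVP//B3LYP-D3(BJ)/def2-SVP in the gas phase. For the two ends of the path it gives a reaction energy of -71.3 kcal/mol in electronic energy between the minima at the two ends of the path at ωB97M-V/def2-TZVP//B3LYP-D3(BJ)/def2-SVP in the gas phase. Against the geometry's own level, going from B3LYP-D3(BJ)/def2-SVP to ωB97M-V/def2-TZVP//B3LYP-D3(BJ)/def2-SVP, in electronic energy in the gas phase, moves the barrier, counted from the minimum at the reactant end of the path, by 0.1 kcal/mol, which counts as about the same.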